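`C[S@:1](=O)[O:3][CH2:7][C:8]#[C:5]c1ccc(Br)cc1`

Two bonds to sort out here, C5-S1 and C7-O3, on this drawing: `C[S@:1](=O)[O:3][CH2:7][C:8]#[C:5]c1ccc(Br)cc1>>C[S@:1](=O)(=[O:3])[C:5](c1ccc(Br)cc1)=[C:8]=[CH2:7]`.

The step drawn here, read from left to right, is a [2,3] rearrangement of a propargyl sulfinate to an allenyl sulfone.

Left side, for my own reference: one neutral molecule. S1 carries a methyl group, a doubly bonded oxygen with no label, and O3, and it is drawn with a defined configuration. O3 is singly bonded to S1 and links it to the methylene carbon C7. C7 is attached to C8, and C8 is joined to C5 by a triple bond. C5 carries a benzene ring with bromine para to it.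

Right side: one neutral molecule again, an isomer of the left one. C5-S1 is the new bond, and C5 carries S1 beside the ring. C7-O3 breaks, and C7 ends as a terminal methylene. O3-S1 rises to a double bond, which gives S1 two doubly bonded oxygens, the methyl group and C5. C8-C7 rises to a double bond, and C5-C8 is drawn double where it was triple. C8 is the middle carbon of the allene, with two double bonds and no substituent.

All energies are electronic energies in the gas phase; a reaction energy is the difference between the reactant and the product, each at its lowest located minimum; both levels are run on one set of geometries, from B3LYP-D3(BJ)/def2-SVP.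

At B3LYP-D3(BJ)/def2-SVP this step's reaction energy is 1.7 kcal/mol; at B3LYP-D3(BJ)/def2-TZVP it is -11.8 kcal/mol, a shift of -13.5 kcal/mol; so the reaction energy changes sign with the level.

Within the class, over 78 counted steps, the same change of level shifts the reaction energy by -14.3 kcal/mol in the median, by -15.3 kcal/mol to -13.1 kcal/mol in eight of ten; this step is among those counted and lies inside that span.

With a further step of this class in hand, take 14.3 kcal/mol off its reaction energy at B3LYP-D3(BJ)/def2-SVP to estimate the one at B3LYP-D3(BJ)/def2-TZVP, allowing 1.2 kcal/mol, that span's farthest reach from its median; the margin is on the shift between the two levels alone, not on how accurate either level is.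

For this step the rule yields 1.7 kcal/mol less 14.3 kcal/mol, that is -12.6 kcal/mol, against -11.8 kcal/mol at B3LYP-D3(BJ)/def2-TZVP, 0.8 kcal/mol away, inside the margin.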